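`Cc1ccc([C@@H:7]([CH:4]=[CH2:9])[O:6][C:5](C(F)(F)F)=[NH:2])cc1`

The carbon C7 carries a hydrogen, an aryl ring with a methyl group on it, the oxygen O6 and the vinyl carbon C4, whose double bond runs to the terminal methylene carbon C9. From O6 the chain goes on to C5, and C5 holds a trifluoromethyl group and a doubly bonded nitrogen, N2, with its hydrogen. The reaction as drawn is `Cc1ccc([C@@H:7]([CH:4]=[CH2:9])[O:6][C:5](C(F)(F)F)=[NH:2])cc1>>Cc1ccc(/[CH:7]=[CH:4]\[CH2:9][NH:2][C:5](C(F)(F)F)=[O:6])cc1`.

Setting the two sides against each other settles which bonds change. N2-C9 forms and O6-C7 breaks. C5-O6 rises to a double bond and N2-C5 drops to a single bond. C7-C4 rises to a double bond and C4-C9 drops to a single bond. The trifluoromethyl group stays on C5, and the aryl ring stays on C7. The step drawn here, read from left to right, is a [3,3]-sigmatropic rearrangement of an allylic imidate to an amide (the Overman type).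

On which structures do the energies rest? The saddle point and the minima on both sides were optimised at B3LYP-D3(BJ)/def2-SVP, and every other level named below is a single point on those structures. At the saddle point N2, C5, O6, C7, C4 and C9 form a ring of six atoms, a chair.

How high is the step on its home level, and where does the path end? The setting, unless another is named: electronic energy, B3LYP-D3(BJ)/def2-SVP, the gas phase, with a barrier measured from the reactant at its lowest located minimum. The calculation gives the step a barrier of 29.4 kcal/mol above the reactant at its lowest located minimum, in electronic energy at B3LYP-D3(BJ)/def2-SVP in the gas phase. The path closes with a reaction energy of -20.9 kcal/mol between the reactant and the product, each at its lowest located minimum, in electronic energy at B3LYP-D3(BJ)/def2-SVP in the gas phase.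

How far does each number differ from level to level? Two relatives of the home level come next, under the same functional name with other basis sets. The first of them gives a barrier of 31.8 kcal/mol above the reactant at its lowest located minimum, in electronic energy at B3LYP/6-31G(d)//B3LYP-D3(BJ)/def2-SVP in the gas phase. For the two ends of the path, the same single points give a reaction energy of -16.6 kcal/mol between the reactant and the product, each at its lowest located minimum, in electronic energy at B3LYP/6-31G(d)//B3LYP-D3(BJ)/def2-SVP in the gas phase. Set against the home level, in electronic energy in the gas phase, the change from B3LYP-D3(BJ)/def2-SVP to B3LYP/6-31G(d)//B3LYP-D3(BJ)/def2-SVP raises the barrier, counted from the reactant at its lowest located minimum, by 2.4 kcal/mol. The second relative gives a barrier of 28.4 kcal/mol above the reactant at its lowest located minimum, in electronic energy at B3LYP-D3(BJ)/def2-TZVP//B3LYP-D3(BJ)/def2-SVP in the gas phase. Its companion for the ends of the path is a reaction energy of -18.5 kcal/mol between the reactant and the product, each at its lowest located minimum, in electronic energy at B3LYP-D3(BJ)/def2-TZVP//B3LYP-D3(BJ)/def2-SVP in the gas phase.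

What does another functional make of these structures? Here the calculation arrives at a barrier of 37.9 kcal/mol above the reactant at its lowest located minimum, in electronic energy at M06-2X/6-31G(d)//B3LYP-D3(BJ)/def2-SVP in the gas phase. The ends of the path stand at a reaction energy of -17.3 kcal/mol between the reactant and the product, each at its lowest located minimum, in electronic energy at M06-2X/6-31G(d)//B3LYP-D3(BJ)/def2-SVP in the gas phase. Against the home level, in electronic energy in the gas phase, the change from B3LYP-D3(BJ)/def2-SVP to M06-2X/6-31G(d)//B3LYP-D3(BJ)/def2-SVP raises the barrier, counted from the reactant at its lowest located minimum, by 8.5 kcal/mol.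

One functional remains, with two basis sets, and what do they give? The calculation with the Pople-type basis set has a barrier of 34.6 kcal/mol above the reactant at its lowest located minimum, in electronic energy at ωB97X-D/6-311+G(d,p)//B3LYP-D3(BJ)/def2-SVP in the gas phase. It goes with a reaction energy of -20.6 kcal/mol between the reactant and the product, each at its lowest located minimum, in electronic energy at ωB97X-D/6-311+G(d,p)//B3LYP-D3(BJ)/def2-SVP in the gas phase. Against the home level, in electronic energy in the gas phase, the change from B3LYP-D3(BJ)/def2-SVP to ωB97X-D/6-311+G(d,p)//B3LYP-D3(BJ)/def2-SVP raises the barrier, counted from the reactant at its lowest located minimum, by 5.2 kcal/mol. The last single point gives a barrier of 36.3 kcal/mol above the reactant at its lowest located minimum, in electronic energy at ωB97X-D/def2-TZVP//B3LYP-D3(BJ)/def2-SVP in the gas phase. Beside it stands a reaction energy of -19.3 kcal/mol between the reactant and the product, each at its lowest located minimum, in electronic energy at ωB97X-D/def2-TZVP//B3LYP-D3(BJ)/def2-SVP in the gas phase. Against the home level once more, in electronic energy in the gas phase, the change from B3LYP-D3(BJ)/def2-SVP to ωB97X-D/def2-TZVP//B3LYP-D3(BJ)/def2-SVP raises the barrier, counted from the reactant at its lowest located minimum, by 6.9 kcal/mol.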